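Note to self, start with the substituents in `C/[CH:1]=[CH:5]/[N-:9][N+:8]#[C:7]c1ccccc1Cl>>C[C@H:1]1[CH:5]=[N:9][N:8]=[C:7]1c1ccccc1Cl`: a methyl group on C1, one hydrogen on C5, and a chlorophenyl ring on C7, its chlorine on the ring carbon next to the one bonded to C7. As drawn, from left to right, this step is a 1,5-electrocyclisation of an N-vinyl nitrile imine. Left side: an open chain, and the only ring is the benzene ring of the aryl group. C1 and C5 are the two vinyl carbons, double-bonded and drawn trans, with the methyl group on C1 and N9 on C5. N9 carries the formal minus charge, N8 the formal plus charge, and C7 is triple-bonded to N8. Right side: a neutral molecule with a five-membered ring made of C1, C5, N9, N8 and C7, the two nitrogens adjacent. The new bond is C7-C1, and it closes that ring. No link between two atoms is gone outright. C5-C1 is single in the product, N9-C5 is double, and C7-N8 is double where the reactant has a triple bond. C1 now holds four single bonds, to the methyl group, its hydrogen, C5 and C7, and it is a stereocentre, drawn with one configuration. By reaction energy is meant the difference between the reactant and the product, each at its lowest located minimum; all energies are electronic energies in the gas phase; the geometries come from B3LYP-D3(BJ)/def2-SVP and stay the same at both levels. For this step the calculation gives a reaction energy of -30.7 kcal/mol at B3LYP/def2-SVP and of -34.5 kcal/mol at B3LYP-D3(BJ)/def2-SVP, a shift of -3.8 kcal/mol. In this class, with 153 steps counted, shifts run from -2.5 kcal/mol to -0.8 kcal/mol in eight cases of ten, with a median of -1.8 kcal/mol; this step, one of those counted, lies under that span. As to a further step of the class, the reaction energy at B3LYP-D3(BJ)/def2-SVP is estimated as the one at B3LYP/def2-SVP less 1.8 kcal/mol, with a margin of 1.0 kcal/mol, as far as that span reaches from the median; the margin is on the shift between the two levels alone, not on how accurate either level is; the margin, 1.0 kcal/mol, is more than half of the median's 1.8 kcal/mol: the rule tells which way the reaction energy shifts rather than by how much. On this step: -30.7 kcal/mol less 1.8 kcal/mol gives -32.5 kcal/mol; the value computed at B3LYP-D3(BJ)/def2-SVP is -34.5 kcal/mol, 2.0 kcal/mol away, outside the margin; taken over unchanged, the value at B3LYP/def2-SVP would lie 3.8 kcal/mol from the one at B3LYP-D3(BJ)/def2-SVP. With the geometries unchanged, a better level, ωB97M-V/def2-TZVP, gives this step a reaction energy of -47.7 kcal/mol.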